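Notes on this step, structures first: `C[C:5](=[O:8])[C:1](C1OCCO1)=[C:3]=[O:4].C1C[C:2](=[O:10])C1>>C[C:5]1=[C:1](C2OCCO2)[C:3](=[O:4])[O:10][C:2]2(CCC2)[O:8]1`. Reading the left side: C5 carries a methyl group and is double-bonded to O8, so that end is an acetyl group. C5 is joined to C1, which bears a dioxolane ring and is double-bonded to the ketene carbon C3, and C3 is double-bonded to O4. The partner is cyclobutanone: C2 sits in the four-membered ring and is double-bonded to O10. As drawn, from left to right, this step is a [4+2] cycloaddition of an alpha-oxoketene with a carbonyl compound to a 1,3-dioxin-4-one. Two bonds form, O8-C2 and C3-O10. O8-C5, C1-C3 and C2-O10 each drop to a single bond, and C5-C1 rises to a double bond. The product holds a new six-membered ring, spiro-joined to the four-membered one.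

From the structures one would expect C3 to be the strongly electrophilic centre, flanked by an acyl group, with the lone pairs of O10 reaching for it. The forecaster reasoned that O8 would be only weakly nucleophilic and that C2 would become electrophilic only once O10 had donated into C3. It concluded that C3-O10 should change before O8-C2. The path should then run in two stages through a single transition state, with ring closure at O8-C2 coming on the far side of the saddle. The saddle should lie early, since C3-O10 should form with small distortion of the rest of the framework. The forecaster reasoned that the first event would be nucleophilic addition to a very reactive ketene, and that an already oriented complex should keep the barrier down.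

Now the calculation. What follows is electronic energy at B3LYP-D3(BJ)/def2-SVP in the gas phase wherever nothing else is named, with each barrier counted from the complex of the two partners. Throughout, by bond order is meant the Wiberg bond order in the IAO basis.

Where on the path does the transition state lie? The transition state comes at 42% of the stretch of the path in which the bonds change. O8-C2 and C3-O10 are the bonds to look at there: at 42% of the stretch of the path in which the bonds change the electronic energy at B3LYP-D3(BJ)/def2-SVP in the gas phase is 12.8 kcal/mol above the complex of the two partners, with O8-C2 at 2.19 Å (bond order 0.16), C3-O10 at 1.95 Å (0.30). The climb comes out as a barrier of 12.8 kcal/mol in electronic energy above the complex of the two partners at B3LYP-D3(BJ)/def2-SVP in the gas phase. Right beside it stands a barrier of 14.8 kcal/mol in electronic energy above the complex of the two partners at ωB97M-V/def2-TZVP//B3LYP-D3(BJ)/def2-SVP in the gas phase. On the height, the blind forecast of 12.0 kcal/mol for the barrier in electronic energy above the complex of the two partners at B3LYP-D3(BJ)/def2-SVP in the gas phase was 0.8 kcal/mol too low, which counts as a hit. As for the position of the saddle, the blind forecast that the transition state would be early holds: judged by how far the bond changes have come, the transition state is early.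

Do C3-O10 and O8-C2 change together or one after the other? C3-O10 is half changed at 59% of the stretch of the path in which the bonds change, and O8-C2 is half changed at 67% of that stretch. The blind forecast that C3-O10 would change before O8-C2 along the path has the numbers leaning in its favour: they put C3-O10 ahead, though not by enough on every measure for a firm call. The forecast that the path would run in two stages holds: the path runs in two stages through a single transition state, with no minimum between them.

Back to O8-C2 and C3-O10: at 100% of the stretch of the path in which the bonds change the electronic energy at B3LYP-D3(BJ)/def2-SVP in the gas phase is 12.2 kcal/mol below the complex of the two partners, with O8-C2 at 1.45 Å (bond order 0.87), C3-O10 at 1.41 Å (0.94). At 100% of that stretch the path is not yet at its end: the energy there lies 5.0 kcal/mol above the minimum at the product end of the path. The calculation gives a reaction energy in electronic energy between the minima at the two ends of the path at B3LYP-D3(BJ)/def2-SVP in the gas phase that comes to -17.2 kcal/mol.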